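Start with what the drawing can vouch for. In `Br[c:5]1[cH:2][cH:1]o[cH:3]1`, a five-membered ring with one oxygen, bromine sits on C5; C5 is bonded to C3 and to C2, and C3 and C1 are the two carbons that flank the oxygen. In `[S:4]=[C:7](c1ccccc1)c1ccccc1`, C7 carries two phenyl rings and is doubly bonded to S4. The change as drawn is `Br[c:5]1[cH:2][cH:1]o[cH:3]1.c1ccc([C:7](c2ccccc2)=[S:4])cc1>>Br[C:5]1=[CH:2][C@H:1]2O[C@@H:3]1[C:7](c1ccccc1)(c1ccccc1)[S:4]2`.

As drawn, from left to right, this step is a hetero-Diels-Alder reaction of a diene with a thiocarbonyl compound.

C3-C7 and C1-S4 form, so C3, the neighbour of the carbon with bromine, meets the carbon with the two phenyl rings, and C1 meets sulfur. In the drawn product, C5-C2 rises to a double bond and C7-S4 drops to a single bond, while the oxygen stays bonded to C1 and C3.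

What does the drawing leave open? How high is the saddle point between the two sides, and does the product lie beneath the separated molecules at all? And how much do those answers depend on the level of theory?

A number means little until its conditions are known. The saddle point and the minima on both sides were optimised at B3LYP-D3(BJ)/def2-SVP; the two other levels below are single points on those structures. The level is B3LYP-D3(BJ)/def2-SVP in the gas phase, the energies are given in electronic energy and a barrier is counted from the separated molecules, unless something else is named.

What does the geometry's own level say? The calculation arrives at a barrier of 11.5 kcal/mol at B3LYP-D3(BJ)/def2-SVP in the gas phase, in electronic energy, above the separated molecules. And the balance between the two sides? Here it comes out as a -4.7 kcal/mol reaction energy at B3LYP-D3(BJ)/def2-SVP in the gas phase, in electronic energy, between the separate, relaxed molecules of the two sides.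

Do these answers belong to that level alone? The same structures go next to M06-2X/6-31G(d). This single point yields a barrier of 13.4 kcal/mol at M06-2X/6-31G(d)//B3LYP-D3(BJ)/def2-SVP in the gas phase, in electronic energy, above the separated molecules. For the two sides it returns a -8.0 kcal/mol reaction energy at M06-2X/6-31G(d)//B3LYP-D3(BJ)/def2-SVP in the gas phase, in electronic energy, between the separate, relaxed molecules of the two sides. What separates this barrier from the first one? In electronic energy in the gas phase, the change from B3LYP-D3(BJ)/def2-SVP to M06-2X/6-31G(d)//B3LYP-D3(BJ)/def2-SVP raises the barrier, counted from the separated molecules, by 1.9 kcal/mol.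

One level remains, M06-2X/def2-TZVP. On the same structures it yields a barrier of 15.9 kcal/mol at M06-2X/def2-TZVP//B3LYP-D3(BJ)/def2-SVP in the gas phase, in electronic energy, above the separated molecules. For the two sides it returns a -5.1 kcal/mol reaction energy at M06-2X/def2-TZVP//B3LYP-D3(BJ)/def2-SVP in the gas phase, in electronic energy, between the separate, relaxed molecules of the two sides. How far does this barrier stand from the geometry's own level? In electronic energy in the gas phase, the change from B3LYP-D3(BJ)/def2-SVP to M06-2X/def2-TZVP//B3LYP-D3(BJ)/def2-SVP raises the barrier, counted from the separated molecules, by 4.4 kcal/mol.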